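In `C=[C:9](O)[O:2][C:1](C(C)N)=[CH2:7]>>C=[C:9](O)[CH2:7][C:1](C(C)N)=[O:2]`, the bond to be made is C9-C7 and the bond to be broken is C9-O2. The steps of one class all share one pattern of changing bonds between the same elements; in this step a carbon-carbon bond forms, a carbon-oxygen bond breaks, a carbon-oxygen single bond becomes a double bond and a carbon-carbon double bond becomes a single bond; the members are steps that start from one molecule, taken from a public data set and computed anew. In the steps of one class the same bonds change and the same ones share an atom; the members have at most 10 non-hydrogen atoms. The reactant is an open-chain ether whose oxygen, O2, links two alkene carbons, C9 and C1. Beyond O2, C9 bears a hydroxyl group and is joined by a double bond to a terminal methylene group. C1 bears a double bond to the methylene carbon C7 and a saturated side chain, a carbon with one methyl group and one primary amino group. The chain C9-O2-C1-C7 holds all four reacting atoms, and C7 carries two hydrogens. The C1-O2 bond rises to a double bond and C1-C7 drops to a single bond. C9, O2, C1 and C7 form a ring of four atoms at the saddle point. The product is a ketone with O2 as its carbonyl oxygen on C1, and C7 is now a methylene bridge between that carbonyl carbon and C9, the carbon with the hydroxyl group. One level throughout, B3LYP-D3(BJ)/def2-SVP, gas phase, geometries and harmonic frequencies included; in this class one molecule passes through the saddle point; each barrier is taken from the minimum at the reactant end of the path. The energy that vibrations keep at absolute zero, the zero-point energy, differs between starting point and saddle point: that difference is added to the electronic barrier. This step's barrier: 69.4 kcal/mol in electronic energy, 66.9 kcal/mol with zero-point energy; the correction is -2.5 kcal/mol. Four in five of 79 counted steps of the class show a correction from -3.1 kcal/mol to -1.4 kcal/mol, median -2.3 kcal/mol; this step's correction lies inside that range. Taking 2.3 kcal/mol off the electronic barrier of each of these steps gave the one with zero-point energy to within 0.9 kcal/mol in at least four cases in five: the margin to keep. 69.4 kcal/mol less 2.3 kcal/mol leaves 67.1 kcal/mol; computed: 66.9 kcal/mol; the gap, 0.2 kcal/mol, lies inside the margin.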